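The case under discussion, `CC(=O)[N-:3]/[N+:4](C)=[N:1]/C.C=CC[CH:8]=[CH2:2]>>C=CC[C@@H:8]1[N:1](C)[N:4](C)[N:3](C(C)=O)[CH2:2]1`, can be read from the groups on and next to its reacting atoms. N3 carries an acetyl group and a formal negative charge. N4, the central nitrogen of the chain, carries a methyl group and a formal positive charge. N1 stands at the other end of the chain, carries a second methyl group and is joined to N4 by a double bond. In the other partner, `C=CC[CH:8]=[CH2:2]`, C2 is an unsubstituted methylene end. Its neighbour across the double bond, C8, carries one hydrogen and an allyl group. That allyl group holds a second carbon-carbon double bond, separated from C8 by one methylene carbon, and none of its atoms bears a label in the reaction as drawn.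

Which bonds must change follows from comparing the two sides. The N1-C8 bond forms, and the N3-C2 bond forms in the same step. N1-N4 drops to a single bond, and C8-C2 drops to a single bond. The acetyl-bearing nitrogen thus ends up on the methylene carbon, and the methyl-bearing end of the chain on the carbon with the allyl group. N1 starts with a double bond to N4 and a single bond to its methyl carbon, and it ends with three single bonds. N3 starts with two single bonds, to N4 and to the acetyl carbon, and takes on a third, to C2. N4 keeps its three neighbours and makes no new bond. C8 and C2 each pass from three neighbours to four. In `C=CC[C@H:8]1[CH2:2][N:3](C(C)=O)[N:4](C)[N:1]1C`, C8, N1, N4, N3 and C2 form a five-membered ring, N3 and N4 carry no formal charge, and C8 is the one stereocentre. The allyl double bond passes through unchanged. The saddle point of this step has the exo shape.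

Energies are electronic, at B3LYP-D3(BJ)/def2-SVP; the barrier is counted from the complex of the two partners; each number in a solvent rests on single points at the gas-phase geometries and is set against the gas phase; 0.5 kcal/mol or less counts as about the same. The calculation finds a barrier of 11.5 kcal/mol in the gas phase for this addition. In acetonitrile the conductor-like model raises the barrier by 2.0 kcal/mol and SMD raises it by 1.8 kcal/mol. In toluene the conductor-like model raises the barrier by 1.1 kcal/mol and SMD raises it by 0.6 kcal/mol. Acetonitrile leaves the barrier 0.9 kcal/mol above where toluene leaves it, both in the conductor-like model. By charge is meant the IAO charge. The labelled atoms are N1, N3 and N4 of the nitrogen chain and C2 and C8 of the reacting double bond, and at them the N1-C8 and N3-C2 bonds form while N1-N4 and C8-C2 drop to single bonds. Signs aside, the labelled atoms bear 0.27 e less charge at the transition state than at the reactant end of the path. Of every 100 steps computed alike whose labelled atoms bear over 0.10 e less charge, signs aside, at the transition state, acetonitrile in the conductor-like model lowers the barrier in 31, leaves it about the same in 35 and raises it in 34: this step is one of the 34 with the higher barrier; in SMD acetonitrile raises this step's barrier.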